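`Fc1c(F)c(F)c(/[CH:9]=[S+:8]/[O-:4])c(F)c1F.CS[CH:6]=[CH2:3]`

One group changes, on C9, and nothing else. I have a pentafluorophenyl group there in one member and a 3-chlorophenyl group there in the other. The rest of each molecule is identical, and the partner is the same alkene with its methylthio group.

I write the pentafluorophenyl reaction down as drawn: `Fc1c(F)c(F)c(/[CH:9]=[S+:8]/[O-:4])c(F)c1F.CS[CH:6]=[CH2:3]>>CS[C@H:6]1[O:4][S:8][C@H:9](c2c(F)c(F)c(F)c(F)c2F)[CH2:3]1`. Now the 3-chlorophenyl reaction: `Clc1cccc(/[CH:9]=[S+:8]/[O-:4])c1.CS[CH:6]=[CH2:3]>>CS[C@H:6]1[O:4][S:8][C@H:9](c2cccc(Cl)c2)[CH2:3]1`.

I read the bonds off the drawing. C9-C3 forms. O4-C6 forms. C9-S8 drops to a single bond, and C3-C6 drops to a single bond. The product is a ring of five atoms: C6, O4, S8, C9 and C3.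

Now I place the change. The varied group sits directly on C9, an atom that gains a bond. O4 stands two bonds away from C9, through S8. C6 belongs to the alkene and carries the methylthio group.

That leaves me three questions. How high is the barrier in each member? Which of the two new bonds has come further at each transition state? Where does each step end?

I take the barrier now. Energies are given in electronic energy at ωB97M-V/def2-TZVP//B3LYP-D3(BJ)/def2-SVP in the gas phase, unless something else is named, and a barrier is counted from the separated molecules. For the pair, going from the pentafluorophenyl member to the 3-chlorophenyl member lowers the barrier in electronic energy above the separated molecules at ωB97M-V/def2-TZVP//B3LYP-D3(BJ)/def2-SVP in the gas phase by 1.2 kcal/mol, from 12.9 kcal/mol to 11.7 kcal/mol.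

Next I go to the transition states, one member at a time. The charges are IAO charges and the bond orders are of Wiberg's kind, in the IAO basis, at B3LYP-D3(BJ)/def2-SVP. Each has its reacting atoms in a ring of five, and each is exo.

I begin at C9, the atom that carries the changed group. The bond to ask about is C9-C3, and I hold it against O4-C6. C9-C3 is further along than O4-C6 at the transition state of the pentafluorophenyl member. I turn to the other ring and ask the same thing. C9-C3 is further along than O4-C6 at the transition state of the 3-chlorophenyl member.

Now I want the place of the saddle point on the path. The transition state is early in both members.

I set the two structures side by side at the reacting atoms. The two members are about the same in the share of its change in bond order that C9-C3 has made, the share of its change in bond order that O4-C6 has made, the charge on C9, the charge on O4, the charge on C3 and the charge on C6, all at the transition state.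

The third question is still open. I follow each path down to the closed ring. The reaction energy in electronic energy between the separate, relaxed molecules of the two sides at ωB97M-V/def2-TZVP//B3LYP-D3(BJ)/def2-SVP in the gas phase for the pentafluorophenyl member, -37.5 kcal/mol, and that for the 3-chlorophenyl member, -37.9 kcal/mol, are about the same.

I take one more look at the barrier. The barrier in electronic energy above the separated molecules at B3LYP-D3(BJ)/def2-SVP in the gas phase for the pentafluorophenyl member, 2.4 kcal/mol, and that for the 3-chlorophenyl member, 1.6 kcal/mol, are about the same.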